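`N#C[C:5]#[N+:8][O-:2].CC(C)(C)[C:4](c1ncco1)=[S:6]`

The bonds to be made are C5-S6 and O2-C4, and the reaction as drawn is `N#C[C:5]#[N+:8][O-:2].CC(C)(C)[C:4](c1ncco1)=[S:6]>>CC(C)(C)[C@:4]1(c2ncco2)[O:2][N:8]=[C:5](C#N)[S:6]1`. The step drawn here, read from left to right, is a 1,3-dipolar cycloaddition of a nitrile oxide to a thiocarbonyl group. In `N#C[C:5]#[N+:8][O-:2]` the chain runs from the cyano group on C5 through N8 to O2, with a formal positive charge on N8 and a formal negative charge on O2. In `CC(C)(C)[C:4](=[S:6])c1ncco1`, C4 carries a tert-butyl group and an oxazole ring and is doubly bonded to S6. S6 and C4 belong to the thiocarbonyl group, and C5, N8 and O2 to the nitrile oxide. C5 and O2 stand at the two ends of the three-atom chain, and each takes a new neighbour: C5 binds S6, and O2 binds C4. The product as drawn holds a new five-membered ring. In that ring S6 stands between C4 and C5, and O2 between C4 and N8. S6-C4 drops to a single bond, and C5-N8 drops to a double bond. The formal charges on N8 and O2 are gone in the product as drawn. The cyano group, the tert-butyl group and the oxazole ring pass through the step unchanged.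

Everything so far is read from the drawing; the heights and the progress of the bonds come from the calculation. Unless something else is named, barriers are counted from the complex of the two partners and given in electronic energy, in the gas phase, at B3LYP-D3(BJ)/def2-SVP. Here by bond order is meant the Wiberg bond order in the IAO basis, by charge the IAO charge. The pairs of atoms to look at along the path are C5 with S6 and O2 with C4. 3% of the way along the stretch of the path in which the bonds change, the electronic energy at B3LYP-D3(BJ)/def2-SVP in the gas phase lies 5.9 kcal/mol above the complex of the two partners; C5-S6 measures 2.66 Å (bond order 0.09), O2-C4 measures 2.85 Å (0.04).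

How high is the barrier of this step? The calculation gives a 9.0 kcal/mol barrier above the complex of the two partners, in electronic energy at B3LYP-D3(BJ)/def2-SVP in the gas phase. Beside it stands an 11.2 kcal/mol barrier above the complex of the two partners, in electronic energy at ωB97M-V/def2-TZVP//B3LYP-D3(BJ)/def2-SVP in the gas phase. Where on the path does the transition state lie? The transition state lies at 22% of the stretch of the path in which the bonds change. How far have the bond changes come at that point? Judged by how far the bond changes have come at the transition state, 22% on average (under 40% early, over 60% late), the transition state is early; the per cent of the stretch says where it lies on the way, which is another measure.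

Do C5-S6 and O2-C4 change together, or one after the other? Along the path O2-C4 lags behind C5-S6. For each bond separately, C5-S6 is half changed at 32% of the stretch of the path in which the bonds change, and O2-C4 is half changed at 69% of that stretch.

The two new bonds C5-S6 and O2-C4 are again the ones to read. 99% of the way along the stretch of the path in which the bonds change, the electronic energy at B3LYP-D3(BJ)/def2-SVP in the gas phase lies 19.2 kcal/mol below the complex of the two partners; C5-S6 measures 1.78 Å (bond order 1.01), O2-C4 measures 1.56 Å (0.83). The point at 99% of that stretch is not the path's end: its energy stands 8.0 kcal/mol above the minimum at the product end of the path. The step has a reaction energy that comes to -27.2 kcal/mol between the minima at the two ends of the path, in electronic energy at B3LYP-D3(BJ)/def2-SVP in the gas phase. B3LYP-D3(BJ)/def2-SVP puts this step's reaction energy too high: on the same geometries ωB97M-V/def2-TZVP gives -41.0 kcal/mol.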